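A: The forecaster reasoned from `C(CC[N:9](C)[C@@H]1C[C@H](c2ccccc2CC1)O)c1ccccc1.[Cl:4][CH2:7]C(=O)NC>>CNC(=O)[CH2:7][N@@+:9](C)(CCCc1ccccc1)[C@H]1CCc2ccccc2[C@H](O)C1.[Cl-:4]` that two neutral molecules would become a cation and an anion.

B: What is the step called?

A: As drawn, the step is an SN2 attack on an alkyl halide by a tertiary amine.

B: What did that separation of charge mean for the barrier?

A: The forecaster argued that only the molecule itself could stabilise the growing separation of charge. It reasoned that this would push the barrier up.

B: Was anything expected to pull the other way?

A: The amide carbonyl next to C7 was thought to help. The forecaster reasoned that its acceptor orbital would mix with the breaking bond and that its dipole would stabilise the developing charge. It expected the amide hydrogen to lean toward the departing chloride, and the ring hydroxyl group might offer a second contact. Both contacts should help.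

B: And on the other side of the balance?

A: The forecaster judged that a fourth bond at N9 would cost energy with a ring carbon, a propyl chain and a methyl group on that nitrogen. It assumed that some attraction between the reactants would be lost at the saddle point, and that this would add to the barrier.

B: Where did the weighing land?

A: The forecaster concluded that the barrier would sit below that of an unactivated chloride with a simple amine.

B: And the geometry?

A: The forecaster pictured the carbon-chlorine bond stretched well beyond its normal length. It expected the forming nitrogen-carbon bond to be quite advanced and slightly longer than in compact systems, because of the groups at N9.

B: What does the calculation rest on?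

A: Both energies and geometries were produced by OrbMol v2, a neural network potential. Barriers start from the complex of both partners, as gas-phase electronic energy, save where noted.

B: How large is the barrier, then?

A: The calculation gives a 30.5 kcal/mol barrier. The blind forecast of 22.0 kcal/mol for the barrier ended up 8.5 kcal/mol too low. The barrier rests on one starting conformer.

B: How far have the two bonds changed at the transition state?

A: Charges and Wiberg bond orders are from GFN2-xTB. The saddle point carries a C7-Cl4 bond order of 0.52 at the transition state beside an N9-C7 bond order of 0.34. Its geometry has N9-C7-Cl4 at 161° at the transition state.

B: Now the lengths, beginning with C7-Cl4.

A: The reactant has a C7-Cl4 length of 1.79 Å at the reactant end of the path. The saddle point has C7-Cl4 measuring 2.30 Å at the saddle point. The guess of 2.38 Å for C7-Cl4 turned out 0.08 Å too long.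

B: And N9-C7?

A: The product has N9-C7 at 1.51 Å at the product end. The saddle point has N9-C7 of length 2.08 Å in the transition structure. The guess of 2.02 Å for N9-C7 proved 0.06 Å too short. The potential approximates ωB97M-V with def2-TZVPD.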